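Two small molecules meet here, and the groups around their reacting atoms can be read straight off the drawing: `[CH:6]#[N+:4][O-:8].CC[C:7]#[C:1]C(=O)OC>>CC[c:7]1[cH:6][n:4][o:8][c:1]1C(=O)OC`. As drawn, from left to right, this step is a 1,3-dipolar cycloaddition of a nitrile oxide to an alkyne.

The nitrile oxide `[CH:6]#[N+:4][O-:8]` carries no substituent beyond the one hydrogen on C6. Its chain runs from C6 through N4 to O8, with a triple bond between C6 and N4, a formal plus charge on N4 and a formal minus charge on O8. The alkyne `CC[C:7]#[C:1]C(=O)OC` has a substituent at each end of its triple bond. C7 bears an ethyl group. C1 bears a methyl ester group, attached through the carbonyl carbon. Neither alkyne carbon carries a hydrogen.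

The drawing pairs the ends in one way: C6, the carbon with the hydrogen, meets C7, the carbon with the ethyl group, and O8 meets C1, the carbon with the ester. Two bonds form, C6-C7 and O8-C1. C7 and C1 stay bonded, as do C6 and N4, and N4 and O8. The two pairs drawn with triple bonds on the left appear as ring bonds on the right. The ethyl group and the ester stay where they are, on C7 and C1. At the saddle point, C6, N4, O8, C1 and C7 form a ring of five atoms.

The product `CC[c:7]1[cH:6][n:4][o:8][c:1]1C(=O)OC` is a five-membered ring with nitrogen and oxygen as neighbours, and its formal charges are gone. C1 now bears O8 beside its ester, and C7 bears C6 beside its ethyl group.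

Electronic energies in the gas phase, barriers from the separated molecules; both levels on geometries from B3LYP-D3(BJ)/def2-SVP. The barrier of this step: 17.2 kcal/mol at B3LYP/def2-SVP; 11.8 kcal/mol at B3LYP-D3(BJ)/def2-SVP; the move, -5.4 kcal/mol. For that change the class's median is -6.8 kcal/mol over 111 steps computed alike; eight of ten lie between -8.5 kcal/mol and -5.2 kcal/mol; this step lies inside that span. The barrier at B3LYP/def2-SVP with the class's median added came within 1.7 kcal/mol of the barrier at B3LYP-D3(BJ)/def2-SVP in eight of ten or more of these steps: allow for as much on a next step of the class. For this step too the sum came within the allowance: 10.4 kcal/mol, 1.4 kcal/mol from its barrier at B3LYP-D3(BJ)/def2-SVP; taken as it is, the barrier at B3LYP/def2-SVP misses that at B3LYP-D3(BJ)/def2-SVP by 5.4 kcal/mol; this step is one of the 111 steps counted.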